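The question is how high the barrier is for `c1cc(cs1)[C@H](N(C(Cc1cccnc1)=O)[c:5]1[cH:7][cH:1]c(C(C)C)cc1)C(NC(C)(C)C)=O.F[C:3](F)F>>N(C(=O)Cc1cnccc1)([C@H](C(=O)NC(C)(C)C)c1ccsc1)[C:5]1[C@H:7]([CH:1]C(=CC=1)C(C)C)[C:3](F)(F)F`, and how long C7-C3 is at the saddle point.

The forecaster could see the structures, the bonds that change, the level and the medium, and it could see no number of the calculation.

The step is an attack of a small carbon radical at a ring carbon of a six-membered aromatic ring.

In the product, C7 bears the trifluoromethyl group and a hydrogen, and C5 keeps the amide nitrogen. The new bond C7-C3 forms, while C1-C7 and C7-C5 drop to single bonds.

The forecaster reasoned that the trifluoromethyl radical was strongly electrophilic and very reactive. The forecaster expected a clearly exothermic addition and an early transition state, with the attacking carbon far from C7. The forecaster thought that the ring was moderately electron-rich and would add the radical slightly more easily than plain benzene. The forecaster thought that spin on C5 would gain from the nitrogen. It expected the tertiary amide beside C7 to offset part of the benefit. The forecaster argued that dispersion attraction between the radical and the large substrate would lower the electronic value further. The forecaster concluded from this a value for the barrier, and it inferred from the early picture a value for C7-C3.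

Gas-phase electronic energy is meant, counted from the separated molecules. The energies and geometries were computed with a neural network potential, OrbMol v2.

The addition at C7 comes out with a 4.7 kcal/mol barrier. The blind guess of 3.0 kcal/mol for the barrier came out 1.7 kcal/mol too low. The barrier belongs to one starting conformer.

The addition as a whole has a reaction energy of -20.6 kcal/mol between the separate, relaxed molecules of the two sides.

Now the geometry. The ring bonds around C7 show C1-C7 of length 1.39 Å at the start of the path and C7-C5 at 1.38 Å at the path's start. Next come C1-C7 at 1.42 Å at the saddle and C7-C5 at 1.41 Å at the saddle. The same two bonds then show C1-C7 at 1.50 Å at the product end of the path and C7-C5 at 1.50 Å at the end of the path, with C7-C3 of length 1.54 Å at the path's end.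

The forming bond completes the picture, with C7-C3 of length 2.17 Å at the saddle point. The forecast of 2.35 Å for C7-C3 turned out 0.18 Å too long. The potential was built to copy ωB97M-V/def2-TZVPD. One shift fitted to DFT on related steps raised the energy of the separated reactants by four tenths of a kcal/mol.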